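`[C@H]12[C@](C1)([C@@]1(Cc3[c:4]c(c(C)cc3O1)OC[CH:7]=[CH2:8])CC2)C`

The bonds to look at in this step are C7-C4 and C8-C7: `[C@H]12[C@](C1)([C@@]1(Cc3[c:4]c(c(C)cc3O1)OC[CH:7]=[CH2:8])CC2)C>>[C@H]12[C@@]([C@]3(CC2)Cc2c(O3)cc(c3[c:4]2[C@H:7](CO3)[CH2:8])C)(C1)C`. C7-C4 is the new bond, and no bond is drawn as breaking. C8-C7 becomes a single bond. What happens here is an attack of an aryl radical on an allyl group that closes a five-membered ring.

Now the neighbours of the reacting atoms. C4 is a ring carbon with no hydrogen, and it carries the unpaired electron. One of its ring neighbours bears the allyl oxygen, and the other bears the methylene of the fused oxygen ring. C7 is the inner alkene carbon, with one hydrogen, and it is bonded to the methylene next to the allyl oxygen. So the chain from the ring carbon beside C4 runs through oxygen and one methylene to C7. C8 is the terminal methylene, and in the product it holds the unpaired electron.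

The alkene of the allyl group shows C8-C7 at 1.32 Å at the start of the path. How close do C7 and C4 come at the transition state, and what has become of C8-C7 there? The calculation shows a C7-C4 separation of 2.32 Å at the saddle and C8-C7 measuring 1.34 Å in the transition structure. The closed ring has C7-C4 at 1.52 Å at the end of the path and C8-C7 measuring 1.48 Å in the path's last minimum.

How high is the barrier to reach that transition state, and where does the energy of the product lie? For energies we use the setting: gas-phase free energy (Grimme's treatment of low modes, at 298 K and 1 atm), with barriers counted from the path's first minimum. Both energies and geometries were obtained with OrbMol v2 (a neural network potential). The ring closure faces a barrier that comes to 2.8 kcal/mol. The step comes with a reaction energy of -34.0 kcal/mol between the minima at either end. The barrier belongs to a single initial conformer. The potential imitates ωB97M-V/def2-TZVPD.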